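`CC(C)/[CH:9]=[S+:3]/[O-:7].C[C:1]#[C:4]Br>>CC(C)[C@@H:9]1[S:3][O:7][C:1](C)=[C:4]1Br`

`COC(OC)/[CH:9]=[S+:3]/[O-:7].C[C:1]#[C:4]Br>>COC(OC)[C@@H:9]1[S:3][O:7][C:1](C)=[C:4]1Br`

Taken from left to right as drawn, the one reaction is a 1,3-dipolar cycloaddition of a sulfine (a thiocarbonyl oxide) to an alkyne and so is the other.

The isopropyl member and the dimethoxymethyl member share the alkyne on the left-hand side, with a methyl group on C1 and a bromine atom on C4. Beside it stands a sulfine in which C9 is double-bonded to S3 and S3 carries O7, with a formal positive charge on S3 and a formal negative charge on O7. The right-hand side of each member is one uncharged molecule, a five-membered ring running through C9, S3, O7, C1 and C4. The new bonds are C9-C4 and O7-C1. C9-S3 drops to a single bond. C4-C1 is a triple bond on the left-hand side and a double bond on the right-hand side. The formal charges on S3 and O7 are gone. The one group that is changed is the substituent on C9: an isopropyl group in the isopropyl member, a dimethoxymethyl group in the dimethoxymethyl member. On both sides of each reaction this group sits directly on C9, an atom whose bonds change. The group's own carbon, bonded to C9, bears two methyl groups in the isopropyl member and two methoxy groups in the dimethoxymethyl member.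

Structures are not part of the comparison: reactants and products are the gas-phase ones in both media; two reaction energies within 1.0 kcal/mol of each other are too close to call; otherwise the more negative one is named as the lower; one definition serves both members: right-hand side less left-hand side, taken between the separate, relaxed molecules of the two sides; what is compared throughout is the electronic reaction energy at B3LYP-D3(BJ)/def2-SVP. Taken in the gas phase, the reaction energy is -71.9 kcal/mol in the isopropyl member's case and -73.6 kcal/mol in the dimethoxymethyl member's, so that the dimethoxymethyl member lies 1.7 kcal/mol lower. For the reaction energy in a conductor-like polarizable continuum model of toluene the calculation returns -69.3 kcal/mol for the isopropyl member and -71.4 kcal/mol for the dimethoxymethyl member, so that the dimethoxymethyl member lies 2.1 kcal/mol lower. The difference, the dimethoxymethyl member's reaction energy less the isopropyl member's, is what a formal exchange would cost or give: the dimethoxymethyl member's reaction forwards together with the isopropyl member's backwards. On going from the gas phase to the conductor-like model of toluene the reaction energy of the isopropyl member shifts by +2.6 kcal/mol, the one of the dimethoxymethyl member by +2.2 kcal/mol; the difference reads -1.7 kcal/mol in the gas phase and -2.1 kcal/mol in the conductor-like model of toluene and so changes by 0.4 kcal/mol. From 461 reactions of this class 566 pairs were formed and counted: signs aside, the median is 2.5 kcal/mol for a reaction energy's shift and 0.3 kcal/mol for a difference's change, and 0.5 kcal/mol bounds the change in eight pairs out of ten; for the 435 pairs that can be ranked in the gas phase, the ranking in the conductor-like model of toluene is the same in 422, reversed in none and too close to call in 13; that count includes this pair. If the pair is a new one of this class, the difference in the gas phase serves as the estimate in the conductor-like model of toluene, to within 0.5 kcal/mol eight times out of ten; the lower member stays the lower in 422 of 435 pairs that can be ranked; one reaction energy alone shifts by 2.5 kcal/mol in the median, at least double the 0.3 kcal/mol of a difference; agreement between the two settings is counted; the accuracy of the continuum model is a separate matter. In this pair the difference changes by 0.4 kcal/mol, within the rule's 0.5 kcal/mol; the dimethoxymethyl member stays the lower member, in the gas phase and in the conductor-like model of toluene.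

How often such an estimate holds was counted on some computed cases of the class; for further cases it may hold less often.

The def2-SVP basis is too small for the bonds of oxidised sulfur. With the geometries unchanged, a better level, ωB97M-V/def2-TZVP, gives gas-phase reaction energies of -59.8 kcal/mol for the isopropyl member and -61.1 kcal/mol for the dimethoxymethyl member.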